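How high is the barrier when the ring nitrogen of this pyridine meets this bromide, and what happens along the way?

Let us begin with what the drawing tells us. In `CC(C)c1cccc[n:9]1` the ring nitrogen is N9, and the ring carbon next to it bears an isopropyl group. In `CO[CH2:8][Br:3]` the methylene carbon C8 bears Br3 on one side and the oxygen of a methoxy group on the other. The reaction as drawn is `CC(C)c1cccc[n:9]1.CO[CH2:8][Br:3]>>CO[CH2:8][n+:9]1ccccc1C(C)C.[Br-:3]`. As drawn, from left to right, this step is a Menshutkin-type alkylation of an azine at nitrogen by an alkyl halide. Two bonds change: N9-C8 forms and C8-Br3 breaks. On the product side N9 carries the formal positive charge and Br3 stands alone as bromide.

Before any numbers, here is what one would expect from these structures. The forecaster reasoned that the ether oxygen next to C8 would help Br3 leave. It reasoned that the oxygen lone pair should support the positive charge growing at C8. The forecaster concluded that C8-Br3 would therefore break ahead of the forming N9-C8. The forecaster expected a low barrier, since bromide should leave readily and the oxygen should make this substrate very reactive. The isopropyl group next to N9 was thought to add a small penalty to the barrier. The forecaster judged that the transition state would be central. The forecaster pictured a path in one stage with no intermediate on the way.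

Now we can walk the path. Two conventions come along. Energies are given in electronic energy at B3LYP-D3(BJ)/ma-def2-SVP (with p functions on hydrogen) in a conductor-like polarizable continuum model of acetonitrile, unless something else is named, and a barrier is counted from the complex of the two partners; the geometries were optimised in that medium too. Charges are IAO charges and bond orders are Wiberg bond orders in the IAO basis.

Watch the two bonds at C8, N9-C8 and C8-Br3: at 26% of the stretch of the path in which the bonds change the electronic energy at B3LYP-D3(BJ)/ma-def2-SVP (with p functions on hydrogen) in a conductor-like polarizable continuum model of acetonitrile is 5.2 kcal/mol above the complex of the two partners, with N9-C8 at 2.62 Å (bond order 0.09), C8-Br3 at 2.45 Å (0.50).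

Where does the transition state lie? The transition state lies at 35% of the stretch of the path in which the bonds change. The blind forecast that the transition state would be central does not hold: judged by how far the bond changes have come, the transition state is early.

How high is that point? The calculation gives a barrier of 5.5 kcal/mol in electronic energy above the complex of the two partners at B3LYP-D3(BJ)/ma-def2-SVP (with p functions on hydrogen) in a conductor-like polarizable continuum model of acetonitrile. Beside it stands a barrier of 8.5 kcal/mol in electronic energy above the complex of the two partners at ωB97M-V/def2-TZVP//B3LYP-D3(BJ)/ma-def2-SVP (with p functions on hydrogen) in a conductor-like polarizable continuum model of acetonitrile. The blind forecast of 10.0 kcal/mol for the barrier in electronic energy above the complex of the two partners at B3LYP-D3(BJ)/ma-def2-SVP (with p functions on hydrogen) in a conductor-like polarizable continuum model of acetonitrile was 4.5 kcal/mol too high.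

Do the two bonds change together or one after the other? The blind forecast that C8-Br3 would change before N9-C8 along the path holds: along the path C8-Br3 changes before N9-C8. Two marks on the path give the spacing: C8-Br3 is half changed at 32% of the stretch of the path in which the bonds change, and N9-C8 is half changed at 68% of that stretch.

What shape does the path take as a whole? The blind forecast that the path would run in one stage holds: the path runs in one stage.

Now return to N9-C8 and C8-Br3: at 74% of the stretch of the path in which the bonds change the electronic energy at B3LYP-D3(BJ)/ma-def2-SVP (with p functions on hydrogen) in a conductor-like polarizable continuum model of acetonitrile is 0.8 kcal/mol below the complex of the two partners, with N9-C8 at 1.99 Å (bond order 0.52), C8-Br3 at 3.05 Å (0.07). The point at 74% of that stretch is not the path's end: its energy stands 17.7 kcal/mol above the minimum at the product end of the path. The step as a whole comes out with a -18.5 kcal/mol reaction energy in electronic energy between the minima at the two ends of the path at B3LYP-D3(BJ)/ma-def2-SVP (with p functions on hydrogen) in a conductor-like polarizable continuum model of acetonitrile.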